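`C[C@@H:1]1[O:2][CH:8]=[C:6]1[N+](=O)[O-]`

A nitro group sits on C6 and a methyl group with one hydrogen on C1, while C8 carries a single hydrogen, in the reaction `C[C@@H:1]1[O:2][CH:8]=[C:6]1[N+](=O)[O-]>>C/[CH:1]=[C:6](\[N+](=O)[O-])[CH:8]=[O:2]`. As drawn, from left to right, this step is a four-electron ring opening of a 2H-oxete. The reactant is a four-membered ring made of C1, O2, C8 and C6, in which C8 and C6 share the double bond and C1 is a stereocentre of defined configuration. The product is an open-chain unsaturated aldehyde, with C8 as its carbonyl carbon and the methyl and nitro groups on the same side of the alkene as drawn. O2-C1 breaks. O2-C8 rises to a double bond, C8-C6 drops to a single bond, and C6-C1 rises to a double bond. The structures are the gas-phase ones throughout, and a solvent model is laid on them in single-point calculations; a barrier is counted from the reactant at its lowest located minimum; the level is B3LYP-D3(BJ)/def2-SVP throughout, and the kind of energy is electronic. For this step a barrier of 17.3 kcal/mol in a conductor-like polarizable continuum model of acetonitrile stands beside one of 17.4 kcal/mol in the SMD (solvation model based on density) continuum model of acetonitrile: the change of model shifts the barrier by +0.1 kcal/mol. Across the 318 steps counted in this class, eight of ten shifts lie from +0.1 kcal/mol to +0.5 kcal/mol, around a median of +0.3 kcal/mol; this step is one of the counted; it lies at the lower edge of that span. Turning to a further step of this class, the estimate of the barrier in the SMD model of acetonitrile is the value in the conductor-like model of acetonitrile plus 0.3 kcal/mol, the margin being 0.2 kcal/mol (so far does the span reach from its median); the margin is on the shift alone, not on how true either model is; at 0.2 kcal/mol the margin is over half of the median's 0.3 kcal/mol: the rule says which way the barrier shifts rather than how far. On the present step 17.3 kcal/mol plus 0.3 kcal/mol comes out at 17.6 kcal/mol; in the SMD model of acetonitrile the calculation finds 17.4 kcal/mol, a distance of 0.2 kcal/mol, inside the margin; the barrier in the conductor-like model of acetonitrile, left as it is, lies 0.1 kcal/mol from the value computed in the SMD model of acetonitrile: nearer than the rule's estimate.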